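`C[C:6](C)=[CH:7][CH2:9][O:3][S@@:8](=O)C(F)F`

The ring of atoms in which the bonds change has five members at the saddle point, C6, C7, C9, O3 and S8, in this reaction: `C[C:6](C)=[CH:7][CH2:9][O:3][S@@:8](=O)C(F)F>>C[C:6](C)([CH:7]=[CH2:9])[S:8](=O)(C(F)F)=[O:3]`. As drawn, from left to right, this step is a [2,3] rearrangement of an allyl sulfinate to an allyl sulfone. In the reactant, S8 is a stereocentre bearing a doubly bonded oxygen, a difluoromethyl group and O3. O3 is joined to the methylene carbon C9, which is attached to C7, a carbon with one hydrogen. C7 carries a double bond to C6, and C6 bears two methyl groups. The C9-O3 bond breaks, and C6-S8 forms as a new bond between sulfur and the carbon with the two methyl groups. In the same step C6-C7 drops to a single bond, C7-C9 rises to a double bond, and O3-S8 rises to a double bond. In the product, S8 now bears two doubly bonded oxygens and is bonded to C6, a quaternary carbon that also carries a terminal vinyl group made up of C7 and C9. Both barriers count from the reactant at its lowest located minimum, at B3LYP-D3(BJ)/def2-SVP in the gas phase, with geometries and harmonic frequencies of that level; in this class one molecule passes through the saddle point. To the electronic barrier is added the change in zero-point energy, the energy that a molecule's vibrations keep even at absolute zero. In electronic energy the barrier is 31.5 kcal/mol, with zero-point energy 30.0 kcal/mol: this step's correction comes to -1.5 kcal/mol. The class is counted over 98 steps: their median correction is -1.2 kcal/mol, and four in five of them fall between -1.5 kcal/mol and -0.9 kcal/mol; the step told here lies at the lower end of that range. To estimate a further step of this class, take 1.2 kcal/mol off its electronic barrier and expect to be within 0.3 kcal/mol, as for at least four in five counted steps. Checked on this step itself: 30.3 kcal/mol from the rule, 30.0 kcal/mol from the calculation, a distance of 0.3 kcal/mol, inside the margin.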